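Start with what the drawing itself can vouch for: `O=[C:1]=[C:4](F)F.CC(C)(F)[C:8]#[CH:6]>>CC(C)(F)[C:8]1=[CH:6][C:1](=O)[C:4]1(F)F`. In `O=[C:1]=[C:4](F)F`, C1 carries the oxygen and is drawn double to C4, and C4 carries two fluorine atoms. In `[CH:6]#[C:8]C(C)(C)F`, C6 is the terminal alkyne carbon with its one hydrogen; C8, drawn triple to C6, carries a carbon that bears a fluorine atom and two methyl groups. Neither partner has two alike reacting carbons, which is plain from these groups alone.

The step drawn here, read from left to right, is a [2+2] cycloaddition of a ketene with an alkyne to a cyclobutenone.

The ring in `CC(C)(F)[C:8]1=[CH:6][C:1](=O)[C:4]1(F)F` has four members. Two bonds close it, C4-C8 and C1-C6: the carbon with the two fluorine atoms goes to the substituted alkyne carbon, the carbonyl carbon to the terminal one. C4-C1 drops to a single bond. C6-C8, drawn triple in `C#CC(C)(C)F`, stands double in the drawn product, and the oxygen stays on C1.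

Heights and sequence lie outside any drawing, and for those the calculation is the only witness, under stated terms. The level is B3LYP-D3(BJ)/def2-SVP in the gas phase, the energies are given in electronic energy and a barrier is counted from the complex of the two partners, unless something else is named. By bond order is meant the Wiberg bond order in the IAO basis, by charge the IAO charge.

How far apart are C4 and C8 at the near end of the stretch, and C1 and C6? 1% into the stretch of the path in which the bonds change, the electronic energy at B3LYP-D3(BJ)/def2-SVP in the gas phase stands at 4.4 kcal/mol above the complex of the two partners; C4-C8 is 2.94 Å long (bond order 0.02), C1-C6 is 2.40 Å long (0.10).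

Where does the transition state lie? The transition state is reached at 17% of the stretch of the path in which the bonds change. Does that count as early or late, and by what measure? Early or late is judged here by the bond orders: on average the two forming bonds have come 21% of their way at the transition state (early under 40%, late over 60%), which makes it early; the place on the way, in per cent of the stretch, is a second measure. How high is that saddle point? The calculation gives a barrier of 7.5 kcal/mol above the complex of the two partners, in electronic energy at B3LYP-D3(BJ)/def2-SVP in the gas phase. Beside it stands a barrier of 10.2 kcal/mol above the complex of the two partners, in electronic energy at ωB97M-V/def2-TZVP//B3LYP-D3(BJ)/def2-SVP in the gas phase.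

Two new bonds, one ring: do C1-C6 and C4-C8 change together, or one after the other? Along the path C1-C6 changes before C4-C8. And where on the stretch does each reach its midpoint? C1-C6 is half changed at 22% of the stretch of the path in which the bonds change, and C4-C8 is half changed at 61% of that stretch.

How long are C4-C8 and C1-C6 at the far end of the stretch, and what bond orders do they carry there? 99% into the stretch of the path in which the bonds change, the electronic energy at B3LYP-D3(BJ)/def2-SVP in the gas phase stands at 42.9 kcal/mol below the complex of the two partners; C4-C8 is 1.68 Å long (bond order 0.87), C1-C6 is 1.49 Å long (1.01). At 99% of that stretch the path is not yet at its end: the energy there lies 29.6 kcal/mol above the minimum at the product end of the path. Over the whole step, the calculation finds a reaction energy that comes to -72.5 kcal/mol between the minima at the two ends of the path, in electronic energy at B3LYP-D3(BJ)/def2-SVP in the gas phase.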